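In `O=c1o[cH:7][c:9](-c2ccccc2)[cH:2][cH:5]1.Br[C:4]#[CH:1]>>O=C1O[C@@H:7]2[C:9](c3ccccc3)=[CH:2][C@H:5]1[C:4](Br)=[CH:1]2`, C7 carries the ring oxygen of the pyrone and C5 stands next to its carbonyl carbon. The phenyl group stands on C9, the neighbour of C7, and C2 carries hydrogen between C9 and C5. On the alkyne, C4 carries the bromine and C1 carries hydrogen.

The step drawn here, read from left to right, is a Diels-Alder reaction of a 2-pyrone with an alkyne.

Two bonds form, C5-C4 and C7-C1, so the bromine-bearing carbon is joined to the carbon next to the carbonyl group, and the other alkyne carbon to the carbon next to the ring oxygen. C2-C9 rises to a double bond. C5-C2 drops to a single bond, and so does C9-C7. C4-C1, drawn triple on the left, is drawn double on the right. The ring oxygen and the carbonyl carbon stay as a bridge between C7 and C5 in the product.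

How high is the climb to the saddle point of this step, and is there one answer or several? For the energies, what follows is electronic energy at ωB97M-V/def2-TZVP on geometries from B3LYP-D3(BJ)/def2-SVP in the gas phase wherever nothing else is named, with each barrier counted from the separated molecules. The calculation gives the step a barrier of 22.7 kcal/mol in electronic energy above the separated molecules at ωB97M-V/def2-TZVP//B3LYP-D3(BJ)/def2-SVP in the gas phase.

That number has the separated molecules as its zero. The two partners can also be taken from the minimum they form on meeting. What does the same saddle point come to from there? Seen from that complex, the step has a barrier of 27.8 kcal/mol in electronic energy above the complex of the two partners at ωB97M-V/def2-TZVP//B3LYP-D3(BJ)/def2-SVP in the gas phase.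

How far apart do the two zeros lie on the optimised geometries themselves? Counted from the complex of the two partners the barrier in electronic energy at B3LYP-D3(BJ)/def2-SVP in the gas phase is 6.3 kcal/mol higher than counted from the separated molecules. Keep basis-set superposition in mind: with a double-zeta basis, partners that sit close use each other's basis functions, so the complex and the saddle point both come out a few kcal/mol too low relative to the separated molecules.

The saddle point and the minima can stay as they are while the energy method changes. What does each method then give? The barrier in electronic energy above the separated molecules in the gas phase, always with the saddle point and the minima on both sides as optimised at B3LYP-D3(BJ)/def2-SVP, comes to 17.9 kcal/mol at B3LYP-D3(BJ)/def2-SVP, 20.4 kcal/mol at B3LYP-D3(BJ)/def2-TZVP, 25.3 kcal/mol at ωB97X-D/def2-TZVP and 22.7 kcal/mol at ωB97M-V/def2-TZVP.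

How far does each move from the number at the geometry's own level? Set against B3LYP-D3(BJ)/def2-SVP, B3LYP-D3(BJ)/def2-TZVP//B3LYP-D3(BJ)/def2-SVP raises the barrier, counted from the separated molecules, by 2.5 kcal/mol, both in electronic energy in the gas phase. In the same comparison, set against B3LYP-D3(BJ)/def2-SVP, ωB97X-D/def2-TZVP//B3LYP-D3(BJ)/def2-SVP raises the barrier, counted from the separated molecules, by 7.4 kcal/mol, both in electronic energy in the gas phase.

Where does the step lead? The step shows a reaction energy of -38.4 kcal/mol in electronic energy between the minima at the two ends of the path at B3LYP-D3(BJ)/def2-SVP in the gas phase. It shows a reaction energy of -41.3 kcal/mol in electronic energy between the minima at the two ends of the path at ωB97M-V/def2-TZVP//B3LYP-D3(BJ)/def2-SVP in the gas phase.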